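Which of the two ways of joining the alkyne `C#CC#N` to the ring diene `COC1=CC=CC1` has the lower barrier?

In the drawn diene, `CO[C:9]1=[CH:2][CH:8]=[CH:1]C1`, C9 carries the methoxy group and is double-bonded to C2, while C8 is double-bonded to C1. A methylene group links C1 to C9 and closes the five-membered ring. The ends of the diene are therefore C9 and C1. On the alkyne, `N#C[C:3]#[CH:4]`, C3 carries the cyano group and C4 carries a hydrogen.

Two bonds form on each path, and the paths differ in which alkyne carbon meets which end of the diene. Path 2 forms C9-C3 and C1-C4 and gives `CO[C@@:9]12[CH:2]=[CH:8][C@@H:1]([CH:4]=[C:3]1C#N)C2`, with the methoxy and cyano groups on neighbouring carbons. Path 1 forms C9-C4 and C1-C3 and gives `CO[C@:9]12[CH:2]=[CH:8][C@H:1](C1)[C:3](C#N)=[CH:4]2`. On both paths C2-C8 rises to a double bond, while C9-C2 and C8-C1 drop to single bonds and C3-C4 drops from a triple to a double bond. In both cases the reacting atoms form a ring of six atoms at the transition state.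

From the structures the forecaster reasoned that the oxygen lone pair would push density through the diene. It reasoned that the cyano group would pull density out of the triple bond. The forecaster expected that the largest donor coefficient would sit on C1 and that the largest acceptor coefficient would sit on C4. To the forecaster, the best orbital match would therefore join C1 to C4. The methoxy oxygen should then stabilise positive character developing at C9, and the cyano group should stabilise negative character developing at C3. Path 1 would be the mismatched orientation, with the substituent effects working against each other. The forecaster expected that path 2 would have the lower barrier, and it guessed a definite size for the gap.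

Unless something else is named, an energy here is an electronic energy at ωB97M-V/def2-TZVP on geometries from B3LYP-D3(BJ)/def2-SVP in the gas phase, and a barrier is counted from the separated molecules. As to the two barriers, the blind forecast that path 2 would have the lower barrier holds: the barrier in electronic energy above the separated molecules at ωB97M-V/def2-TZVP//B3LYP-D3(BJ)/def2-SVP in the gas phase on path 2, 13.3 kcal/mol, is lower than that on path 1, 15.9 kcal/mol. The blind forecast of 2.0 kcal/mol for the gap by which path 2 would lie below the other, both barriers taken in electronic energy above the separated molecules at ωB97M-V/def2-TZVP//B3LYP-D3(BJ)/def2-SVP in the gas phase, came out 0.6 kcal/mol too small, which counts as a hit. In the calculation, the barrier in electronic energy above the separated molecules at ωB97M-V/def2-TZVP//B3LYP-D3(BJ)/def2-SVP in the gas phase of path 1 lies 2.6 kcal/mol above that of path 2, and path 2 is favoured over path 1, of the paths computed.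

What do the two saddle points look like? The transition state is early in both paths. The bond orders are of Wiberg's kind, in the IAO basis, at B3LYP-D3(BJ)/def2-SVP. The optimised structure on path 2 has lengths of 2.80 Å for C9-C3 and 1.97 Å for C1-C4 at the transition state of path 2. C9-C3 stands at 11% of its change in bond order, and C1-C4 stands at 46% of its change in bond order. Read together with the lengths, at the transition state of path 2, C9-C3 is less advanced than C1-C4.

Path 1 has lengths of 2.14 Å for C9-C4 and 2.32 Å for C1-C3 at the transition state of path 1. C9-C4 stands at 36% of its change in bond order, and C1-C3 stands at 28% of its change in bond order.

Turning to the two products, the reaction energy in electronic energy between the separate, relaxed molecules of the two sides at ωB97M-V/def2-TZVP//B3LYP-D3(BJ)/def2-SVP in the gas phase on path 2, -37.1 kcal/mol, and that on path 1, -36.8 kcal/mol, are about the same.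

For the method behind the geometries, the barrier in electronic energy above the separated molecules at B3LYP-D3(BJ)/def2-SVP in the gas phase on path 2, 5.5 kcal/mol, is lower than that on path 1, 11.2 kcal/mol.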